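Two carbons frame the step as drawn, `[H]/N=[C:4](/C)[NH:1][C:5](O)=[O:9]>>[H]/N=[C:4](/C)[O:9]/[C:5](O)=[N:1]/[H]`: C4 bears a methyl group and a doubly bonded imine nitrogen, and C5 bears a hydroxyl group and the doubly bonded O9. The bonds that change in this step: a carbon-oxygen bond forms, a carbon-nitrogen bond breaks, a carbon-nitrogen single bond becomes a double bond and a carbon-oxygen double bond becomes a single bond; the members of its class, steps that start from one molecule, drawn from two public data sets and recomputed here, share this pattern. Of a structure only the changing bonds, and which of them have an atom in common, decide on membership; 10 non-hydrogen atoms is the largest member's size. The reactant is a single molecule, a carbamic acid whose nitrogen N1 also belongs to an amidine: N1 bears one hydrogen and links C5 to C4. O9 and C4 share no bond in this structure; they stand at the two ends of the chain C4, N1, C5, O9. O9, the doubly bonded oxygen of the acid, becomes the new partner of C4: C4-O9 forms and N1-C4 breaks. In the same step N1-C5 rises to a double bond and C5-O9 drops to a single bond. At the saddle point C4, N1, C5 and O9 form a ring of four atoms. The product, an isomer of the reactant, is new in its oxygen bridge: O9 joins C4 to C5, and N1, bearing its hydrogen, is now an imine nitrogen bound to C5 alone. The two barriers told here count from the minimum at the reactant end of the path; in this class one molecule passes through the saddle point; all at B3LYP-D3(BJ)/def2-SVP, geometries and harmonic frequencies too, as an ideal gas at 298.15 K and 1 atm. Three terms lead from the electronic barrier to the free energy of activation: zero-point energy, thermal enthalpy, and minus the temperature times the entropy, each as a change. In free energy the barrier of this step reads 52.9 kcal/mol, in electronic energy 55.5 kcal/mol: they differ by the correction, -2.6 kcal/mol. 111 steps of the class are counted: their median correction is -2.3 kcal/mol, and four of five run from -3.1 kcal/mol to -1.1 kcal/mol; this step's correction lies inside that range. With only the electronic barrier of a further step in hand: take off 2.3 kcal/mol, keep 1.2 kcal/mol as margin; at least four of five counted steps lay inside. On this step the rule predicts 53.2 kcal/mol, the calculation finds 52.9 kcal/mol, 0.3 kcal/mol away, inside the margin.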